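For the step `C[NH:3][NH:8][C:2](C)(O)[CH3:5]>>C/[N:3]=[NH+:8]\[C-:2](C)O.[CH4:5]`, which bonds change, what is its barrier at two levels of theory, and what allowance does that give for a next step of its kind?

C2 bears a hydroxyl group and two methyl groups, one of them with C5 as its carbon, and is bonded to N8, which carries one hydrogen; N3, the other nitrogen, carries a methyl group and H3. Sorted by what happens to the bonds, this step stands with steps that start from one molecule, from a public data set, recomputed alike, in which likewise a carbon-hydrogen bond forms, a carbon-carbon bond breaks, a hydrogen-nitrogen bond breaks and a nitrogen-nitrogen single bond becomes a double bond. In the steps of one class the same bonds change and the same ones share an atom; the members have at most 10 non-hydrogen atoms.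

The reactant `C[NH:3][NH:8][C:2](C)([CH3:5])O` is an open-chain hydrazine, and it reacts alone. N8 stands between the two atoms that give up a bond, N3 and C2. One bond forms and two break. N3-H3 breaks and C5-H3 forms in the same step, which puts H3 on C5. C2-C5 breaks, and C5, bearing H3 beside its own three hydrogens, leaves as methane, `C`. New in the other product, `C/[N:3]=[NH+:8]\[C-:2](C)O`, is a nitrogen-nitrogen double bond between N3 and N8: N3 now bears its methyl group and no hydrogen, N8 bears a formal positive charge, and C2, with three neighbours, bears a formal negative charge.

Barriers from the minimum at the reactant end of the path, in electronic energy, in the gas phase, on geometries optimised at B3LYP-D3(BJ)/def2-SVP. At M06-2X/def2-TZVP this step's barrier is 72.9 kcal/mol, at ωB97M-V/def2-TZVP 72.6 kcal/mol: a move by -0.3 kcal/mol. For that change the class's median is 0.0 kcal/mol over 57 steps computed alike; eight of ten lie between -0.5 kcal/mol and +0.4 kcal/mol; this step lies inside that span. In the median the class hardly moves, by 0.0 kcal/mol: what matters is the allowance; the barrier at ωB97M-V/def2-TZVP of a next step computed alike is estimated by its barrier at M06-2X/def2-TZVP with the class's median added, give or take 0.5 kcal/mol: it held in eight of ten or more of these steps. With nothing added this step's barrier at M06-2X/def2-TZVP lies 0.3 kcal/mol from the one at ωB97M-V/def2-TZVP; the class's median brings it to 72.9 kcal/mol, which is 0.3 kcal/mol off: within the allowance. This step belongs to the 57 steps counted.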